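Read from the drawn structures, the case is a ring enlargement. In `O=C1O[NH:8][C:6]1=O` the nitrogen N8 carries one hydrogen and is bonded, inside a four-membered ring, to an oxygen atom on one side and to the carbonyl carbon C6 on the other. C6 in turn is joined to a second carbonyl carbon, which closes the ring through that same oxygen. The other molecule, `C[N:2]=[O:9]`, is a methyl group on N2, which is doubly bonded to the terminal oxygen O9. In the product `C[N:2]1[O:9][C:6](=O)C(=O)O[NH:8]1` the atoms N2 and O9 stand between N8 and C6, and the drawn ring counts six members.

The bookkeeping is short. N2-N8 forms and C6-O9 forms, while N8-C6 breaks. N2-O9 drops to a single bond. At the saddle point the reacting atoms N2, O9, C6 and N8 make up a ring of four atoms.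

How high does this saddle point lie, and how does the answer depend on the level at which the energy is evaluated? For everything below, barriers are counted from the separated molecules; unless something else is named they are given in electronic energy, in the gas phase, at B3LYP-D3(BJ)/def2-SVP. At the geometry's own level the calculation yields a 29.6 kcal/mol barrier in electronic energy above the separated molecules at B3LYP-D3(BJ)/def2-SVP in the gas phase.

What does the dispersion term contribute to this number? With the term left out, the same structures give a 34.6 kcal/mol barrier in electronic energy above the separated molecules at B3LYP/def2-SVP//B3LYP-D3(BJ)/def2-SVP in the gas phase. Stated as a difference, at B3LYP-D3(BJ)/def2-SVP, in electronic energy, the D3(BJ) dispersion term lowers the barrier, counted from the separated molecules, by 5.0 kcal/mol.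

Two further levels were applied as single points to the structures of the saddle point and of the adjoining minima. What do they return for this step? The first of them shows a 36.8 kcal/mol barrier in electronic energy above the separated molecules at M06-2X/def2-TZVP//B3LYP-D3(BJ)/def2-SVP in the gas phase. Set against the starting value, in electronic energy in the gas phase, the change from B3LYP-D3(BJ)/def2-SVP to M06-2X/def2-TZVP//B3LYP-D3(BJ)/def2-SVP raises the barrier, counted from the separated molecules, by 7.2 kcal/mol. The remaining level assigns the step a 36.0 kcal/mol barrier in electronic energy above the separated molecules at ωB97M-V/def2-TZVP//B3LYP-D3(BJ)/def2-SVP in the gas phase. Here, in electronic energy in the gas phase, the change from B3LYP-D3(BJ)/def2-SVP to ωB97M-V/def2-TZVP//B3LYP-D3(BJ)/def2-SVP raises the barrier, counted from the separated molecules, by 6.4 kcal/mol.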